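Which bonds are made and which are broken in the step `C1CO[B:1]([CH2:9][CH:8]=[CH2:4])O1.COC[CH:5]=[O:2]>>COC[C@@H:5]([CH2:4][CH:8]=[CH2:9])[O:2][B:1]1OCCO1`?

The bonds to make are C4-C5 and B1-O2, and the bond to break is C9-B1. The step drawn here, read from left to right, is an allylboration of an aldehyde.

The boron partner is `C1CO[B:1]([CH2:9][CH:8]=[CH2:4])O1`, a cyclic boronic ester. B1 is a member of a five-membered ring and holds an allyl chain at C9. That chain runs from C9 through C8 to the terminal methylene C4, and its double bond lies between C8 and C4. The aldehyde is `COC[CH:5]=[O:2]`, methoxyacetaldehyde, in which C5 is the carbonyl carbon, doubly bonded to O2, and bears a methoxymethyl group.

The product is the single molecule `COC[C@@H:5]([CH2:4][CH:8]=[CH2:9])[O:2][B:1]1OCCO1`, a cyclic borate ester. The allyl chain is attached to C5 through C4, the end that carried no boron in the reactant, and C9 is the terminal methylene on this side. O2 is the link between C5 and B1. C8-C9 rises to a double bond, while C4-C8 drops to a single bond, and O2-C5 drops to a single bond as well. B1 has three bonds on both sides, and on the product side all three go to oxygen. C5 is a stereocentre in the product, drawn as one configuration.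

The class is one in which two molecules become one; both reaction energies are taken between the separate, relaxed molecules of the two sides, the reactant side's energy being taken off the product side's; the level is B3LYP-D3(BJ)/def2-SVP in the gas phase, for geometries and harmonic frequencies too. A correction of +4.2 kcal/mol leads from this step's reaction energy of -46.6 kcal/mol in electronic energy to -42.4 kcal/mol with zero-point energy. The correction is a change in zero-point energy, the energy that every vibration keeps even at absolute zero: one molecule made from two has more vibrations than the two had together. For the 22,029 computed steps of whatever class in which two molecules become one, the largest with 28 non-hydrogen atoms, the corrections have their median at +4.5 kcal/mol; +3.4 kcal/mol to +5.6 kcal/mol holds four in five; where no class is known, add 4.5 kcal/mol to the electronic reaction energy and keep a margin of 1.1 kcal/mol. That margin comes from the classes counted, most of them cycloadditions, and holds less often outside them. Within the class, over 98 counted steps, the correction has its median at +4.0 kcal/mol; +3.3 kcal/mol to +4.6 kcal/mol holds four of five; this step's own correction lies inside that range. For a further step of the class: add 4.0 kcal/mol to its electronic reaction energy to obtain the one with zero-point energy; margin 0.7 kcal/mol, as far as that range reaches from the median; it is the correction's spread that the margin measures: how accurate the reaction energy is at this level is another matter. The coarser rule, worked on this step, gives -42.1 kcal/mol where the calculation has -42.4 kcal/mol: 0.3 kcal/mol apart, inside the coarser rule's margin of 1.1 kcal/mol. By the class's median, -46.6 kcal/mol plus 4.0 kcal/mol, the estimate for this step is -42.6 kcal/mol: a gap of 0.2 kcal/mol to the computed -42.4 kcal/mol, inside the class's margin of 0.7 kcal/mol; on this step the class's rule is the closer of the two.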